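Start with what you can read straight off the drawing: `C1COC([n:9]2[n:2][n:1][cH:7][n:8]2)O1>>C1COC([N-:9][N+:8]#[CH:7])O1.[N:1]#[N:2]`. On the left you see a five-membered ring of four nitrogens and one carbon. Hanging from it is a second five-membered ring, which holds two oxygens and is joined through the carbon that stands between those oxygens. That carbon sits on N9. Now walk round the first ring: N9 has N2 on one side and N8 on the other, N2 is bonded to N1, and C7, which carries the one ring hydrogen, links N1 to N8.

As drawn, from left to right, this step is a loss of dinitrogen from a 2-substituted tetrazole to a nitrile imine.

Two bonds break, C7-N1 and N9-N2. That frees N1 and N2 as `N#N` and leaves `[CH:7]#[N+:8][N-:9]C1OCCO1`, with N9 drawn negative and N8 positive.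

What would you expect from these structures alone? The forecaster reasoned that giving up a stable ring for a high-energy nitrile imine would cost a lot of energy. The forecaster mistakenly judged that the oxygens near N9 would make a negative charge there slightly harder to carry, but it expected that effect to be small; in fact they withdraw electron density and make such a charge easier to carry. The forecaster judged N9-N2 to be the weakest link. C7-N1 was expected to give way later, once the carbon had begun to straighten toward N8. Since the ring's lost stabilization should make the step cost energy, the transition state should come late and should resemble the products. The forecaster expected one stage, with a single continuous descent behind the transition state.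

Now let us walk along the path. The level is B3LYP-D3(BJ)/def2-SVP in the gas phase, the energies are given in electronic energy and a barrier is counted from the minimum at the reactant end of the path, unless something else is named. Bond orders are Wiberg bond orders in the IAO basis and charges are IAO charges.

Keep your eye on C7-N1 and N9-N2: 3% into the stretch of the path in which the bonds change, the electronic energy at B3LYP-D3(BJ)/def2-SVP in the gas phase stands at 11.9 kcal/mol above the minimum at the reactant end of the path; C7-N1 is 1.36 Å long (bond order 1.31), N9-N2 is 1.46 Å long (1.15).

Do these two bonds change together or one after the other? The blind forecast that N9-N2 would change before C7-N1 along the path holds: along the path C7-N1 lags behind N9-N2. In figures, N9-N2 is half changed at 32% of the stretch of the path in which the bonds change, and C7-N1 is half changed at 55% of that stretch. Concerning the overall shape, the blind forecast that the path would run in one stage holds: along the path the bonds change in one stage.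

Where does the transition state lie? The transition state is reached at 61% of the stretch of the path in which the bonds change. The blind forecast that the transition state would be late holds: at the transition state the two breaking bonds stand, on average, at 69% of their change in bond order; under 40% counts as early and over 60% as late, so it is late; the per cent of the stretch measures something else, the place on the way.

Look at C7-N1 and N9-N2 once more: 61% into the stretch of the path in which the bonds change, the electronic energy at B3LYP-D3(BJ)/def2-SVP in the gas phase stands at 42.6 kcal/mol above the minimum at the reactant end of the path; C7-N1 is 1.79 Å long (bond order 0.54), N9-N2 is 2.21 Å long (0.31). The point at 61% of that stretch is not the path's end: its energy stands 22.5 kcal/mol above the minimum at the product end of the path. The calculation finds a 20.1 kcal/mol reaction energy at B3LYP-D3(BJ)/def2-SVP in the gas phase, in electronic energy, between the minima at the two ends of the path.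

How high is the barrier? The climb comes out as a 49.1 kcal/mol barrier at ωB97M-V/def2-TZVP//B3LYP-D3(BJ)/def2-SVP in the gas phase, in electronic energy, above the minimum at the reactant end of the path, and as a 42.6 kcal/mol barrier at B3LYP-D3(BJ)/def2-SVP in the gas phase, in electronic energy, above the minimum at the reactant end of the path. The blind forecast of 42.0 kcal/mol for the barrier in electronic energy above the minimum at the reactant end of the path at B3LYP-D3(BJ)/def2-SVP in the gas phase came out 0.6 kcal/mol too low, which counts as a hit.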